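A methyl group and a formyl group stand on reacting atoms in `C[C:1]1=[CH:3][CH:4]=[CH:8]C1.O=C[CH:6]=[CH2:5]>>C[C@@:1]12C[C@@H:8]([CH:4]=[CH:3]1)[C@H:6](C=O)[CH2:5]2`. The step drawn here, read from left to right, is a Diels-Alder reaction.

What are the two molecules on the left? The diene `C[C:1]1=[CH:3][CH:4]=[CH:8]C1` is a five-membered carbon ring with double bonds at C1-C3 and C4-C8, joined by the single bond C3-C4. An unlabelled methylene carbon closes the ring between C8 and C1. The dienophile `O=C[CH:6]=[CH2:5]` is an open chain with its double bond at C5-C6.

What sits at the four carbons that meet? C1 carries the methyl group and the ring methylene, and C8 carries a hydrogen and the ring methylene. C5 is a methylene end with two hydrogens, and C6 carries a hydrogen and the formyl group.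

Which bonds change? C1-C5 and C8-C6 form, giving two new bonds. C1-C3, C4-C8 and C5-C6 each drops to a single bond, and C3-C4 rises to a double bond.

What stands on the right? The product `C[C@@:1]12C[C@@H:8]([CH:4]=[CH:3]1)[C@H:6](C=O)[CH2:5]2` is one bicyclic molecule. C1, C3, C4, C8, C6 and C5 make up a six-membered ring, and the methylene carbon bridges C1 and C8. C1 now has four carbon neighbours.

Each reaction energy is taken between the separate, relaxed molecules of the two sides; the geometries come from B3LYP-D3(BJ)/def2-SVP and stay the same at both levels; the comparison is of electronic energies in the gas phase. At B3LYP-D3(BJ)/def2-SVP this step's reaction energy is -26.0 kcal/mol; at B3LYP-D3(BJ)/def2-TZVP it is -18.8 kcal/mol; the shift is +7.2 kcal/mol. Within the class, over 4,069 counted steps, the same change of level shifts the reaction energy by +7.6 kcal/mol in the median, by +5.0 kcal/mol to +8.9 kcal/mol in eight of ten; this step, one of those counted, lies inside that span. For a further step in this class, the class's rule gives its reaction energy at B3LYP-D3(BJ)/def2-TZVP as the one at B3LYP-D3(BJ)/def2-SVP plus 7.6 kcal/mol; the margin is 2.6 kcal/mol (how far the span above reaches from its median); the margin is on the shift between the two levels alone, not on how accurate either level is. For this step the rule yields -26.0 kcal/mol plus 7.6 kcal/mol, that is -18.4 kcal/mol; at B3LYP-D3(BJ)/def2-TZVP the calculation gives -18.8 kcal/mol, a gap of 0.4 kcal/mol, inside the margin. B3LYP-D3(BJ)/def2-TZVP puts this step's reaction energy too high: on the same geometries ωB97M-V/def2-TZVP gives -29.0 kcal/mol.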